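Take the step as drawn, and read it with me from left to right: `COc1cccc([C@H:9]([CH:3]=[CH2:1])[O:8][C:5](C(Cl)(Cl)Cl)=[NH:4])c1>>COc1cccc(/[CH:9]=[CH:3]\[CH2:1][NH:4][C:5](C(Cl)(Cl)Cl)=[O:8])c1`. As drawn, from left to right, this step is a [3,3]-sigmatropic rearrangement of an allylic imidate to an amide (the Overman type).

What sits on the reacting atoms of the left-hand molecule? C9 carries a hydrogen, the alkene carbon C3, the oxygen O8 and a benzene ring, and that ring has a methoxy group meta to C9. C9 is a stereocentre as drawn. At the far end of the alkene you find C1, a methylene end. O8 leads on to C5, and C5 bears a trichloromethyl group. C5 is also double-bonded to N4, and N4 carries one hydrogen.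

And the right-hand molecule? It is an amide. C5 is now a carbonyl carbon with O8 as its oxygen, and O8 has C5 as its one neighbour. Count the neighbours of N4 on this side: C5, C1 and one hydrogen. C1 is a methylene group standing between N4 and C3. C9 and C3 are the alkene carbons here, each with one hydrogen, and the alkene is drawn cis: the benzene ring on C9 and C1 on C3 stand on the same side. This molecule has no stereocentre.

Which bonds are new, and which are gone? N4-C1 forms, and O8-C9 breaks. What happens between those two ends? C5-O8 rises to a double bond, and N4-C5 drops to a single bond. C9-C3 rises to a double bond, and C3-C1 drops to a single bond.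

Electronic energies in the gas phase are used throughout; a reaction energy is the difference between the reactant and the product, each at its lowest located minimum; the geometries come from B3LYP-D3(BJ)/def2-SVP and stay the same at both levels. For this step the calculation gives a reaction energy of -22.6 kcal/mol at B3LYP-D3(BJ)/def2-SVP and of -18.4 kcal/mol at ωB97M-V/def2-TZVP: a shift of +4.2 kcal/mol. Within the class, over 279 counted steps, the same change of level shifts the reaction energy by +2.6 kcal/mol in the median, by +0.6 kcal/mol to +4.7 kcal/mol in eight of ten; this step, one of those counted, lies inside that span. For a further step of this class, the class's rule gives that step's reaction energy at ωB97M-V/def2-TZVP as the one at B3LYP-D3(BJ)/def2-SVP plus 2.6 kcal/mol, with a margin of 2.1 kcal/mol, as far as that span reaches from the median; it is the shift's spread that the margin measures: how near either level comes to the true value is another matter. On this step: -22.6 kcal/mol plus 2.6 kcal/mol gives -20.0 kcal/mol; at ωB97M-V/def2-TZVP the calculation gives -18.4 kcal/mol, 1.6 kcal/mol away, inside the margin.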